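What do the drawn structures alone say? The reactant `[H]/N=[C:1](\N)[NH:3][CH2:9][NH2:5]` has at its centre the carbon C1, which carries an imine nitrogen, an amino group and the nitrogen N3. N3 bears one hydrogen and is joined to the methylene carbon C9. C9 in turn carries the terminal amino nitrogen N5. The products are `[NH:3]=[CH2:9]` and `N=[C:1](N)[NH2:5]`. Comparing the two sides gives the list of changes. C1-N5 forms. N3-C1 breaks. C9-N5 breaks. C9-N3 rises to a double bond. The four reacting atoms C1, N3, C9 and N5 make up a ring of four atoms at the transition state.

What would one expect without any number? The forecaster reasoned that the lone pair on N5 would attack C1 as the opening event. It reasoned that N5 would then be ammonium-like, so that the lone pair on N3 could push out C9-N5 afterwards. From this it expected C1-N5 to change before C9-N5. The forecaster pictured a path in two stages under one barrier, with addition on the way up and the bond breakings on the way down. It expected the transition state to be central, because the addition should be partly done there. The forecaster thought the barrier should be costly, because C1 was thought to be a poor electrophile and the small ring should be hard to close without any proton relay.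

Before any of this can be tested, two conventions have to be fixed. On energies: unless something else is named, an energy here is an electronic energy at B3LYP-D3(BJ)/def2-SVP in the gas phase, and a barrier is counted from the minimum at the reactant end of the path. On bonding: by bond order is meant the Wiberg bond order in the IAO basis, by charge the IAO charge.

Where do the three bonds stand at the start of the stretch that matters, and what has been paid by then? In the calculation, 1% into the stretch of the path in which the bonds change, the electronic energy at B3LYP-D3(BJ)/def2-SVP in the gas phase stands at 24.4 kcal/mol above the minimum at the reactant end of the path; C1-N5 is 2.14 Å long (bond order 0.09), N3-C1 is 1.47 Å long (0.98), C9-N5 is 1.44 Å long (1.03).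

The next thing a sceptic wants is a point beyond the summit, where the two breaking bonds can be looked at side by side with the new one. There, 74% into that stretch the energy stands at 53.1 kcal/mol; C1-N5 is 1.48 Å long (bond order 0.92), N3-C1 is 2.31 Å long (0.07), C9-N5 is 1.80 Å long (0.44).

Which of the two bonds at N5 moves ahead of the other? On the sequence, the blind forecast that C1-N5 would change before C9-N5 along the path holds: along the path C9-N5 lags behind C1-N5.

Is there a pause between the events, or one continuous passage? The forecast that the path would run in two stages does not hold: the path has a single stage.

Where on this passage does the summit sit? Regarding its location, the forecast that the transition state would be central holds: judged by how far the bond changes have come, the transition state is central.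

How high is the summit itself? The optimised path has a 62.2 kcal/mol barrier in electronic energy above the minimum at the reactant end of the path at B3LYP-D3(BJ)/def2-SVP in the gas phase. Does a second functional with a bigger basis tell a different height? A single-point evaluation on the same geometries yields a 61.6 kcal/mol barrier in electronic energy above the minimum at the reactant end of the path at ωB97M-V/def2-TZVP//B3LYP-D3(BJ)/def2-SVP in the gas phase.

That leaves the height to be set against what was said in advance: the blind forecast of 42.0 kcal/mol for the barrier in electronic energy above the minimum at the reactant end of the path at B3LYP-D3(BJ)/def2-SVP in the gas phase came out 20.2 kcal/mol too low.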